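Start with what the forecaster could see, and what it could not. It had the drawn structures, the list of bonds that change, the level and the medium. It had no energy, no length and no bond order from any calculation. You are in the same position for the next few minutes, so look at the molecule with me.

The reactant is `C=[CH:1][CH2:6][O:4][N:8](C)[NH2:3]`. An allyl group hangs on an oxygen, the oxygen sits on a nitrogen that carries a methyl group, and that nitrogen is bonded to an amino nitrogen. Follow the labels round: H3, N3, N8, O4, C6, C1. What has to happen? C1-H3 forms. N3-H3 breaks, N8-O4 breaks, C6-C1 breaks. What comes out is `C=O`, `[H]/N=N/C` and `C=C`. At the saddle point the reacting atoms form a ring of six atoms.

Now the forecast. The forecaster reasoned that the nitrogen-oxygen single bond is the weakest bond in the ring and that its loss should cost little. It thought that a hydrogen on nitrogen would pass easily to an alkene carbon. It argued that the methyl group would help the nitrogen-nitrogen double bond to develop. From this it expected a barrier well below that of an all-carbon process of the same type. On geometry, the forecaster judged the carbon-carbon bond to be the most reluctant to break, so it expected that bond to be stretched considerably at the saddle point. The bond from nitrogen to hydrogen should, in the forecaster's view, be elongated only slightly, with the hydrogen still closer to nitrogen than to carbon. It reasoned that a cyclic step of this kind would keep its bond changes reasonably even, and it guessed a central transition state.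

Where do the atoms really sit? Begin with the hydrogen. The optimised structures have N3-H3 at 1.03 Å at the reactant end of the path and N3-H3 at 1.22 Å at the transition state. The forecast of 1.25 Å for N3-H3 is 0.03 Å longer than the calculated value and counts as a hit. On its other side the hydrogen finds C1-H3 at 1.42 Å.

Next the carbon skeleton. The calculation finds C6-C1 at 1.51 Å at the reactant end of the path and C6-C1 at 1.97 Å at the transition state. As for that distance, the forecast of 2.10 Å for C6-C1 is 0.13 Å longer than the calculated value and counts as a hit.

And the bond between nitrogen and oxygen? The same structures show N8-O4 at 1.45 Å at the reactant end of the path and N8-O4 at 2.17 Å at the transition state.

How far has each bond come? One convention before you read on: the charges are IAO charges and the bond orders are of Wiberg's kind, in the IAO basis, at B3LYP-D3(BJ)/def2-SVP. In these terms N8-O4 stands at 75% of its change in bond order at the transition state, while C6-C1 stands at 51% of its change in bond order. For the hydrogen, N3-H3 stands at 42% of its change in bond order and C1-H3 stands at 37% of its change in bond order. With N8-O4 well ahead, the bond changes are less even than the forecaster expected. At the transition state, C6-C1 is less advanced than N8-O4. Over the whole ring, the four forming and breaking bonds have made 51% of their change in bond order on average at the transition state. Concerning the place of the saddle point on the path, the blind forecast that the transition state would be central holds: this is a central transition state.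

What moves in the imaginary mode? The saddle point has a single imaginary frequency of 1111i cm-1. In it, of the stretching of the four forming and breaking bonds in the imaginary mode, C1-H3 makes up 56%, and of the stretching of the four forming and breaking bonds in the imaginary mode, N3-H3 makes up 41%.

Now you need energies, and one more convention comes with them: barriers are counted from the minimum at the reactant end of the path; unless something else is named they are given in electronic energy, in the gas phase, at M06-2X/def2-TZVP//B3LYP-D3(BJ)/def2-SVP. Between its two ends the path has a reaction energy in electronic energy between the minima at the two ends of the path at M06-2X/def2-TZVP//B3LYP-D3(BJ)/def2-SVP in the gas phase that comes to 0.8 kcal/mol. How high is the climb? One functional yields a barrier in electronic energy above the minimum at the reactant end of the path at B3LYP-D3(BJ)/def2-SVP in the gas phase that comes to 48.9 kcal/mol. A second one has a barrier in electronic energy above the minimum at the reactant end of the path at ωB97M-V/def2-TZVP//B3LYP-D3(BJ)/def2-SVP in the gas phase that comes to 58.7 kcal/mol. The third comes out with a barrier in electronic energy above the minimum at the reactant end of the path at M06-2X/def2-TZVP//B3LYP-D3(BJ)/def2-SVP in the gas phase that comes to 59.3 kcal/mol. The blind forecast of 27.0 kcal/mol for the barrier in electronic energy above the minimum at the reactant end of the path at M06-2X/def2-TZVP//B3LYP-D3(BJ)/def2-SVP in the gas phase lies 32.3 kcal/mol under the calculated value.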